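`C[CH2:9][C:2][N:6](C)C`

On the carbene carbon C2 sits a dimethylamino group, attached through N6, and on the neighbouring carbon C9 sit a methyl group and two hydrogens, one of them named H9: `C[CH2:9][C:2][N:6](C)C>>C/[CH:9]=[CH:2]/[N:6](C)C`. The step drawn here, read from left to right, is a 1,2-shift of hydrogen in a singlet carbene.

The reactant `C[CH2:9][C:2][N:6](C)C` is a three-carbon chain with a nitrogen at one end. Reading along it, a methyl group is joined to C9, C9 is joined to C2, and C2 is joined to N6, which carries two methyl groups of its own. C2 is the odd atom in the drawing. It has two neighbours, C9 and N6, and it bears no hydrogen at all. C9 has four neighbours: the methyl carbon, C2, H9 and the second hydrogen. N6 has three neighbours, all of them carbon, and it bears no hydrogen either.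

The atom that changes place is H9. H9-C9 breaks and H9-C2 forms, so this hydrogen ends up on the neighbouring carbon. C9-C2 rises to a double bond. The second hydrogen and the methyl group stay on C9, and the two methyl groups stay on N6. The six heavy atoms are linked in the same order on both sides of the arrow. The product `C/[CH:9]=[CH:2]/[N:6](C)C` is an enamine, and what is new in it is the double bond C9-C2, with C9 now bearing one hydrogen and the methyl group, and C2 bearing the former H9 and the dimethylamino group.

B3LYP-D3(BJ)/def2-SVP, gas phase, for energies, geometries and harmonic frequencies alike; in this class one molecule passes through the saddle point, and both barriers count from the reactant at its lowest located minimum. Added here is the change in zero-point energy, the energy that a molecule's vibrations keep even at absolute zero. 28.2 kcal/mol in electronic energy, 25.6 kcal/mol with zero-point energy: a correction of -2.6 kcal/mol. In the 117 reactions counted for this class the median correction is -2.0 kcal/mol, four in five from -2.6 kcal/mol to -1.6 kcal/mol. Among these reactions a correction of -2.0 kcal/mol brought the electronic barrier to the one with zero-point energy, within a margin of 0.6 kcal/mol, in at least four cases in five. For this reaction the median correction gives 26.2 kcal/mol, the computed barrier 25.6 kcal/mol: a gap of 0.6 kcal/mol, inside the margin.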